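The bonds that have to be made and broken are named by the atom labels of the reaction as drawn, `C/[CH:4]=[N+:9](/C)[O-:7].CCC/[CH:2]=[CH:3]\C>>CCC[C@H:2]1[O:7][N:9](C)[C@H:4](C)[C@H:3]1C`. The step drawn here, read from left to right, is a 1,3-dipolar cycloaddition of a nitrone to an alkene. The new bonds are C4-C3 and O7-C2. C4-N9 drops to a single bond, and C3-C2 drops to a single bond. The nitrone `C/[CH:4]=[N+:9](/C)[O-:7]` carries a formal positive charge on N9 and a formal negative charge on O7, which is singly bonded to N9. N9 also bears a methyl group, and C4 bears a methyl group and one hydrogen. The alkene `CCC/[CH:2]=[CH:3]\C` has a cis double bond between C2 and C3, where C2 bears a propyl group and C3 a methyl group, each with one hydrogen. O7 joins the carbon with the propyl group, and C4 joins the carbon with the methyl group. In the product `CCC[C@H:2]1[O:7][N:9](C)[C@H:4](C)[C@H:3]1C`, O7, N9, C4, C3 and C2 make up a ring of five atoms, and no atom has a formal charge. C2, C3 and C4 are each drawn there as stereocentres. Every structure stays as optimised in the gas phase; a solvent model changes the energy alone; barriers are told in electronic energy, at B3LYP-D3(BJ)/def2-SVP; each barrier stands above the separated molecules. From a conductor-like polarizable continuum model of acetonitrile to the SMD (solvation model based on density) continuum model of acetonitrile this step's barrier goes from 14.9 kcal/mol to 15.0 kcal/mol; the shift with the change of model is +0.1 kcal/mol. With 513 steps of this class counted, the shifts centre on a median of -0.6 kcal/mol, with eight of ten inside -1.0 kcal/mol to -0.1 kcal/mol; this step, itself counted, lies above that span. For a further step that belongs to this class, take 0.6 kcal/mol off its barrier in the conductor-like model of acetonitrile to estimate the one in the SMD model of acetonitrile; that estimate has a margin of 0.5 kcal/mol, the span's greatest distance from the median; the margin speaks of the shift alone and leaves open whether either model is right; at 0.5 kcal/mol the margin is over half of the median's 0.6 kcal/mol: the rule says which way the barrier shifts rather than how far. On the present step 14.9 kcal/mol less 0.6 kcal/mol comes out at 14.3 kcal/mol; the barrier computed in the SMD model of acetonitrile is 15.0 kcal/mol; the gap, 0.7 kcal/mol, lies outside the margin; the barrier in the conductor-like model of acetonitrile, left as it is, lies 0.1 kcal/mol from the value computed in the SMD model of acetonitrile: nearer than the rule's estimate.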